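`C/[N+:4]([CH2-:7])=[CH:1]/C.C[C:6]#[C:5]CO>>C[N:4]1[CH2:7][C:5](CO)=[C:6](C)[C@H:1]1C`

`C=C/[CH:1]=[N+:4](/C)[CH2-:7].C[C:6]#[C:5]CO>>C=C[C@@H:1]1[N:4](C)[CH2:7][C:5](CO)=[C:6]1C`

The two reactions shown share their class: either one, taken from left to right as drawn, is a 1,3-dipolar cycloaddition of an azomethine ylide to an alkyne.

The methyl member and the vinyl member share the same alkyne on the left-hand side, with a hydroxymethyl group on C5 and a methyl group on C6. They also share the core of the ylide: N4 bears a methyl group and a formal positive charge, is double-bonded to C1, and is singly bonded to C7, a methylene end with a formal negative charge. The right-hand side of each reaction is one neutral molecule containing a ring of five atoms, in the sequence N4, C7, C5, C6, C1. Two bonds are new there, C1-C6 and C7-C5, and they close the ring. C1-N4 drops to a single bond, and the triple bond C6-C5 is now a double bond. No bond between labelled atoms is gone, whereas the formal charges on N4 and C7 are. The one group that differs stands on C1, an atom whose bonds change: a methyl group in the methyl member, a vinyl group in the vinyl member. On the left-hand side, C1 holds it as an atom of the double bond to N4. On the right-hand side, C1 holds it as a ring carbon bonded to N4 and C6.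

At neither level is a structure relaxed again: reactants and products stand as optimised at B3LYP-D3(BJ)/def2-SVP; a reaction energy is, for both members, the difference between the separate, relaxed molecules of the two sides, left-hand side subtracted from right-hand side; two reaction energies within 1.0 kcal/mol of each other are too close to call; otherwise the more negative one is named as the lower; what is compared throughout is the electronic reaction energy in the gas phase.

Taken at B3LYP/def2-SVP, the reaction energy is -75.0 kcal/mol in the methyl member's case and -68.4 kcal/mol in the vinyl member's; the two differ by 6.6 kcal/mol, with the methyl member the lower.

The methyl member has a reaction energy of -83.2 kcal/mol at B3LYP-D3(BJ)/def2-SVP, the vinyl member one of -77.1 kcal/mol, so that the methyl member lies 6.1 kcal/mol lower.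

The vinyl member's reaction energy less the methyl member's equals the energy of an exchange on paper, in which the vinyl member's reaction runs forwards and the methyl member's backwards.

Putting B3LYP-D3(BJ)/def2-SVP in place of B3LYP/def2-SVP shifts the methyl member's reaction energy by -8.2 kcal/mol and the vinyl member's by -8.7 kcal/mol; the difference was +6.6 kcal/mol and becomes +6.1 kcal/mol: a change of 0.5 kcal/mol.

Within the class (545 counted pairs from 374 reactions), signs aside, the median is 7.2 kcal/mol for a reaction energy's shift and 0.6 kcal/mol for a difference's change, and 1.1 kcal/mol bounds the change in eight pairs out of ten; a lower member can be named at B3LYP/def2-SVP in 483 pairs: at B3LYP-D3(BJ)/def2-SVP the same member is lower in 462, the other in none, and the call is too close in 21; this pair was itself counted.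

On a further pair from this class, carry the difference at B3LYP/def2-SVP over unchanged; eight times out of ten the difference at B3LYP-D3(BJ)/def2-SVP lies within 1.1 kcal/mol of that; of the 483 ranked pairs the ranking survives in 462; the 0.6 kcal/mol of a difference compares with 7.2 kcal/mol for a reaction energy on its own: at least double; what is measured is the change of level, not the error of either level.

Held against that rule, this pair's difference changes by 0.5 kcal/mol, within the rule's 1.1 kcal/mol; at B3LYP/def2-SVP as at B3LYP-D3(BJ)/def2-SVP, the lower reaction energy belongs to the methyl member.

How often such an estimate holds was counted on some computed cases of the class; for further cases it may hold less often.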